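Which bonds change when this nitrone meets this alkene, and what barrier does the step have?

Let us read the groups off the reaction as it is drawn: `CC/[CH:3]=[N+:7](/C)[O-:9].N#CC[CH:4]=[CH2:8]>>CC[C@@H:3]1[N:7](C)[O:9][C@H:4](CC#N)[CH2:8]1`. As drawn, from left to right, this step is a 1,3-dipolar cycloaddition of a nitrone to an alkene.

Take the nitrone to begin with. Its carbon, C3, carries an ethyl group and one hydrogen, and it is double-bonded to N7. N7 carries a methyl group and O9; the formal plus charge stands on N7 and the formal minus charge on O9. As drawn, the ethyl group and the methyl group lie on opposite sides of the C3-N7 double bond.

Now the alkene. Its double bond joins C4 and C8. C8 is a methylene end with two hydrogens. C4 carries one hydrogen and a cyanomethyl group, which is a methylene bearing the cyano group, and no bond of that cyano group changes in this step.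

Two bonds form between the molecules. C3-C8 forms between the carbon of the nitrone and the methylene end of the alkene. O9-C4 forms between the oxygen of the nitrone and the alkene carbon that bears the cyanomethyl group. C3-N7 drops to a single bond, and C8-C4 drops to a single bond. The transition state is exo, and there the reacting atoms form a ring of five atoms.

The product holds a new five-membered ring of three carbons, one nitrogen and one oxygen, with no formal charge on any of them. In that ring, C3 bears the ethyl group, C4 bears the cyanomethyl group, N7 bears the methyl group, and C8 is a ring methylene. C3 and C4 are drawn as stereocentres.

Both barriers are electronic energies in the gas phase, counted from the separated molecules, on geometries from B3LYP-D3(BJ)/def2-SVP. From M06-2X/def2-TZVP to ωB97M-V/def2-TZVP this step's barrier goes from 13.3 kcal/mol to 12.2 kcal/mol: by -1.1 kcal/mol. Its class, 299 steps computed alike, has a median of -0.7 kcal/mol for that change, with eight of ten from -1.3 kcal/mol to -0.2 kcal/mol: this step lies inside that span. For a next step of this class computed alike: add the class's median to the barrier at M06-2X/def2-TZVP and allow for 0.6 kcal/mol: so near the sum came to the barrier at ωB97M-V/def2-TZVP in eight of ten or more of these steps. For this step too the sum came within the allowance: 12.6 kcal/mol, 0.4 kcal/mol from its barrier at ωB97M-V/def2-TZVP.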